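Begin with what the drawings show. The acetyl member is `CC(=O)/[CH:6]=[N+:7](/C)[O-:3].[CH:5]#[CH:8]>>CC(=O)[C@@H:6]1[N:7](C)[O:3][CH:8]=[CH:5]1`, and the 4-fluorophenyl member is `C/[N+:7]([O-:3])=[CH:6]/c1ccc(F)cc1.[CH:5]#[CH:8]>>C[N:7]1[O:3][CH:8]=[CH:5][C@H:6]1c1ccc(F)cc1`. In both, N7 carries a methyl group and a formal positive charge, O3 carries a formal negative charge, and the partner is the same two-carbon molecule with C5 and C8 joined by a triple bond. Two bonds form, C6-C5 and O3-C8, and the product holds a ring of five atoms. The drawings also show C6-N7 as double in the reactant and single in the product, and C5-C8 as triple in the reactant and double in the product.

The one change is the group on C6: acetyl in one member, 4-fluorophenyl in the other. It sits directly on a reacting atom, an atom that gains a bond. What has to be known? Does this group alter the barrier at all, and in which direction? Does its effect stay at its own atom, or does it reach the other end of the forming ring? None of this can be read from the drawings, so each question needs a number.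

Barriers mean little until their footing is stated: unless something else is named, an energy here is an electronic energy at ωB97M-V/def2-TZVP on geometries from B3LYP-D3(BJ)/def2-SVP in the gas phase and a barrier is counted from the separated molecules. Now the two members side by side: going from the acetyl member to the 4-fluorophenyl member raises the barrier in electronic energy above the separated molecules at ωB97M-V/def2-TZVP//B3LYP-D3(BJ)/def2-SVP in the gas phase by 3.8 kcal/mol, from 12.0 kcal/mol to 15.8 kcal/mol.

A barrier is a single number, and a sceptic wants to see the structure behind it. Where on the path does the saddle point stand? In the calculation, the transition state is early in both members. Next come the bonds and atoms, and their terms need defining: the charges are IAO charges and the bond orders are of Wiberg's kind, in the IAO basis, at B3LYP-D3(BJ)/def2-SVP.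

The group sits on C6, so the bond to ask about is C6-C5. The next one is O3-C8, at the other end of the forming ring. How far has each come in the two members, and what charge has gathered on O3, C5 and C8? Here the two members are about the same in the share of its change in bond order that C6-C5 has made, the share of its change in bond order that O3-C8 has made, the charge on O3, the charge on C5 and the charge on C8, all at the transition state.

What of the atom that carries the group? What charge sits on C6? The computed structures answer directly: the charge on C6 at the transition state of the 4-fluorophenyl member, -0.03 e, is more positive than that at the transition state of the acetyl member, -0.09 e.

The path has two ends, so where does each step finish? For the finished ring, the reaction energy in electronic energy between the separate, relaxed molecules of the two sides at ωB97M-V/def2-TZVP//B3LYP-D3(BJ)/def2-SVP in the gas phase for the acetyl member, -50.4 kcal/mol, is lower than that for the 4-fluorophenyl member, -46.6 kcal/mol.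

One check remains: does the comparison of barriers stand when the energies come from the method that made the geometries? The barrier in electronic energy above the separated molecules at B3LYP-D3(BJ)/def2-SVP in the gas phase for the acetyl member, 8.6 kcal/mol, is lower than that for the 4-fluorophenyl member, 11.8 kcal/mol.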